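At the reactant end of the path stand two separate molecules, and the reaction as drawn is `C1COC(/[CH:8]=[S+:5]/[O-:3])O1.C[C:2]#[C:4]Br>>C[C:2]1=[C:4](Br)[C@@H:8](C2OCCO2)[S:5][O:3]1`.

The step drawn here, read from left to right, is a 1,3-dipolar cycloaddition of a sulfine (a thiocarbonyl oxide) to an alkyne.

Take the sulfine. C8 carries one hydrogen and a dioxolane ring, and a double bond joins it to S5. S5 bears the formal positive charge. O3, bonded to S5, bears the formal negative charge. In the alkyne, C2 carries the methyl group, C4 carries the bromine, and a triple bond joins these two carbons.

Now take the right-hand side of the drawing. Five atoms, C2, C4, C8, S5 and O3, make up a five-membered ring that holds no formal charge. Two bonds form: C8-C4 joins the sulfine carbon to the bromine-bearing carbon, and O3-C2 joins the sulfine oxygen to the methyl-bearing carbon. C8-S5 drops to a single bond. The carbons C2 and C4 are triple-bonded on the left of the drawing and double-bonded on the right, and C8 is a stereocentre on the right.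

Two conventions apply from here on. Energies are given in electronic energy at B3LYP-D3(BJ)/def2-SVP in the gas phase, unless something else is named, and a barrier is counted from the complex of the two partners. In the same way, the charges are IAO charges and the bond orders are of Wiberg's kind, in the IAO basis.

The pairs to watch are C8 with C4 and O3 with C2. How far apart do they stand near the start of the stretch in which the bonds change? In the calculation, 3% into the stretch of the path in which the bonds change, the electronic energy at B3LYP-D3(BJ)/def2-SVP in the gas phase stands at 10.5 kcal/mol above the complex of the two partners; C8-C4 is 2.66 Å long (bond order 0.06), O3-C2 is 2.54 Å long (0.06).

Does anything interrupt the path between the two ends of the drawing, or is there one saddle point and nothing else? The path has a single stage.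

The two new bonds can now be read along the stretch, each on its own. At what point does each of them reach the middle of its change? C8-C4 reaches half of its change at 48% of the stretch of the path in which the bonds change, and O3-C2 reaches half of its change at 58% of that stretch.

The next matter is the saddle point of this path. Where does the transition state lie? The transition state lies at 36% of that stretch, and judged by how far the bond changes have come, the transition state is early.

How high is that saddle point? Here the calculation finds a barrier in electronic energy above the complex of the two partners at B3LYP-D3(BJ)/def2-SVP in the gas phase that comes to 18.1 kcal/mol. Beside it stands a barrier in electronic energy above the complex of the two partners at ωB97M-V/def2-TZVP//B3LYP-D3(BJ)/def2-SVP in the gas phase that comes to 25.5 kcal/mol.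

The same two pairs, C8 with C4 and O3 with C2, are the atoms to look at on reaching that saddle point. Along the path, 36% into the stretch of the path in which the bonds change, the electronic energy at B3LYP-D3(BJ)/def2-SVP in the gas phase stands at 18.1 kcal/mol above the complex of the two partners; C8-C4 is 2.25 Å long (bond order 0.32), O3-C2 is 2.23 Å long (0.26).

At 36% of that stretch the path is not yet at its end: the energy there lies 83.8 kcal/mol above the minimum at the product end of the path. For the whole step the calculation gives a reaction energy in electronic energy between the minima at the two ends of the path at B3LYP-D3(BJ)/def2-SVP in the gas phase that comes to -65.7 kcal/mol. Oxidised sulfur needs a larger basis than def2-SVP. With the geometries unchanged, a better level, ωB97M-V/def2-TZVP, gives this step a reaction energy of -56.9 kcal/mol.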